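`CCOC(=O)[C:4]([CH-:2][N+:5](C)=[CH2:6])=[C:9](C)[CH3:10]`

H10-C6 has to be made and H10-C10 has to be broken in `CCOC(=O)[C:4]([CH-:2][N+:5](C)=[CH2:6])=[C:9](C)[CH3:10]>>CCOC(=O)/[C:4](=[CH:2]/[N:5](C)[CH3:6])[C:9](C)=[CH2:10]`. The step drawn here, read from left to right, is a [1,6] shift of hydrogen from a methyl group, cis to the dipole on the far carbon of the vinyl group, to the methylene end of a vinyl azomethine ylide, giving an N-methyl-1-aminodiene.

As drawn, the starting material carries a formal positive charge on N5 and a formal negative charge on C2. C6 is the methylene end, double-bonded to N5, and C10 is a methyl group on C9. C4 bears the ester group. Take H10 over to C6 and the rest of the skeleton has to be redrawn. N5-C6 drops to a single bond, which leaves C6 as a methyl group on N5. C4-C2 rises to a double bond, C9-C4 drops to a single bond, and C10-C9 rises to a double bond. The product has no formal charges: it is a neutral diene with the ester group on C4 and a dimethylamino group on C2.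

Anyone planning to use this step has three questions. What does it cost to carry H10 from C10 to C6? Where does the product end up against the reactant? How far do those answers differ from level to level?

The saddle point and the minima on both sides were optimised at B3LYP-D3(BJ)/def2-SVP. The first single point on those structures is B3LYP-D3(BJ)/6-31G(d), and the second is M06-2X/6-31G(d). Here the level is B3LYP-D3(BJ)/def2-SVP in the gas phase, energies are told in electronic energy and a barrier is measured from the reactant at its lowest located minimum, save where something else is named.

For the hydrogen shift, the optimisation level itself gives a 2.1 kcal/mol barrier in electronic energy above the reactant at its lowest located minimum at B3LYP-D3(BJ)/def2-SVP in the gas phase. The first single point comes to a 2.2 kcal/mol barrier in electronic energy above the reactant at its lowest located minimum at B3LYP-D3(BJ)/6-31G(d)//B3LYP-D3(BJ)/def2-SVP in the gas phase. The second single point comes to a 2.8 kcal/mol barrier in electronic energy above the reactant at its lowest located minimum at M06-2X/6-31G(d)//B3LYP-D3(BJ)/def2-SVP in the gas phase.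

Now the product. The optimisation level gives a reaction energy of -27.9 kcal/mol in electronic energy between the reactant and the product, each at its lowest located minimum at B3LYP-D3(BJ)/def2-SVP in the gas phase. The first single point has a reaction energy of -29.4 kcal/mol in electronic energy between the reactant and the product, each at its lowest located minimum at B3LYP-D3(BJ)/6-31G(d)//B3LYP-D3(BJ)/def2-SVP in the gas phase. The second has a reaction energy of -31.9 kcal/mol in electronic energy between the reactant and the product, each at its lowest located minimum at M06-2X/6-31G(d)//B3LYP-D3(BJ)/def2-SVP in the gas phase.

How far apart do the barriers lie? For the first single point, set against B3LYP-D3(BJ)/def2-SVP, B3LYP-D3(BJ)/6-31G(d)//B3LYP-D3(BJ)/def2-SVP moves the barrier, counted from the reactant at its lowest located minimum, by 0.1 kcal/mol: the two values count as about the same; both barriers are in electronic energy in the gas phase. For the second, set against B3LYP-D3(BJ)/def2-SVP, M06-2X/6-31G(d)//B3LYP-D3(BJ)/def2-SVP moves the barrier, counted from the reactant at its lowest located minimum, by 0.7 kcal/mol: the two values count as about the same; both barriers are in electronic energy in the gas phase.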